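In `[N-:7]=[N+:3]=[O:2].C[C:6](C1CCCC1)=[CH2:5]>>C[C@:6]1(C2CCCC2)[O:2][N:3]=[N:7][CH2:5]1` you have to make O2-C6 and N7-C5, and C6-C5 drops to a single bond and O2-N3 drops to a single bond. As drawn, from left to right, this step is a 1,3-dipolar cycloaddition of nitrous oxide to an alkene. What are the two molecules on the left? One is nitrous oxide, a chain of three atoms, N7, N3 and O2, with a negative formal charge on N7 and a positive one on N3. The other is an alkene whose double bond joins C5 and C6. What sits on those two carbons? C5 is a methylene end carrying two hydrogens; C6 carries a methyl group and a cyclopentyl group, and no hydrogen. Now read the right side. You find one molecule with no formal charges, and its five-membered ring runs O2, N3, N7, C5, C6 and back to O2. A double bond joins N3 and N7 in that ring. C6 bears four different substituents, the methyl group, the cyclopentyl group, O2 and C5, and the product is drawn with one configuration at that centre. Electronic energies in the gas phase are used throughout; both levels are run on one set of geometries, from B3LYP-D3(BJ)/def2-SVP; reaction energies are differences between the separate, relaxed molecules of the two sides. At M06-2X/def2-TZVP this step's reaction energy is -12.7 kcal/mol; at ωB97M-V/def2-TZVP it is -15.0 kcal/mol: the reaction energy shifts by -2.3 kcal/mol. Over 284 counted steps of this class, the median shift is -2.3 kcal/mol, with eight of ten between -2.9 kcal/mol and -1.8 kcal/mol; among those counted, this step lies inside that span. On a further step of the class, take 2.3 kcal/mol off the value at M06-2X/def2-TZVP, and the result estimates that step's reaction energy at ωB97M-V/def2-TZVP; 0.6 kcal/mol is the margin, that span's farthest reach from its median; the margin tells how well the one level can stand in for the other in this class, not how accurate either is. On this step -12.7 kcal/mol less 2.3 kcal/mol gives -15.0 kcal/mol, which is the value computed at ωB97M-V/def2-TZVP to the tenth; taken over unchanged, the value at M06-2X/def2-TZVP would lie 2.3 kcal/mol from the one at ωB97M-V/def2-TZVP.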